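Take this step and look at which groups sit on its reacting atoms: `C=[C:6]1[C-:7](C)/[N+:4]1=[N:9]/C>>C=[C:6]=[C:7](C)/[N:4]=[N:9]/C`. This step is classed by the bonds that change in it: a carbon-nitrogen bond breaks and a carbon-carbon single bond becomes a double bond; the other members are steps that start from one molecule, taken from a public data set and computed anew, that share this pattern. Membership goes by the changing bonds and by which of them share an atom, not by what else the molecule bears; the largest member has 10 non-hydrogen atoms.

What do you see on the left? C6, C7 and N4 make a three-membered ring. C6 carries a methylene group through an exocyclic double bond, and its other two neighbours are the ring atoms C7 and N4. C7 carries a methyl group and the formal negative charge. N4 carries the formal positive charge and a double bond to N9, and N9 in turn bears a methyl group. You are therefore looking at a single molecule whose opposite charges stand on two neighbouring ring atoms, and none of the three ring atoms bears a hydrogen.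

How many bonds break? One: N4-C6 breaks, and the ring opens. What becomes of C7-C6? It rises to a double bond. Now read the right-hand side. What is new there is an allene: C6 is double-bonded on both sides, to C7 and to the methylene carbon. C7 now bears its methyl group and N4, N4 has C7 and N9 as its two neighbours, and both formal charges are gone.

Both barriers are electronic energies in the gas phase, counted from the minimum at the reactant end of the path, on geometries from B3LYP-D3(BJ)/def2-SVP. +0.5 kcal/mol: by so much this step's barrier moves from B3LYP/def2-SVP, 7.5 kcal/mol, to B3LYP-D3(BJ)/def2-SVP, 8.0 kcal/mol. Its class, 87 steps computed alike, has a median of +0.2 kcal/mol for that change, with eight of ten from -0.1 kcal/mol to +0.5 kcal/mol: this step lies at the upper edge of that span. A small median move, +0.2 kcal/mol: the allowance is what to mind; for a next step of this class computed alike, add the class's median to its barrier at B3LYP/def2-SVP and allow 0.3 kcal/mol either way for the barrier at B3LYP-D3(BJ)/def2-SVP: of the steps counted, eight of ten or more bear that out. If nothing is added, this step's barrier at B3LYP/def2-SVP is 0.5 kcal/mol off the one at B3LYP-D3(BJ)/def2-SVP; with the median added the sum reads 7.7 kcal/mol and misses by 0.3 kcal/mol: within the allowance. The 87 steps counted include this step.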